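What happens to the bonds in `C[Si](C)(C)[C@@H:3]([CH2:4][CH:8]=[CH2:1])[CH:6]=[CH2:7]>>C[Si](C)(C)/[CH:3]=[CH:6]/[CH2:7][CH2:1][CH:8]=[CH2:4]`, and how far along its path does the saddle point of this step lie?

Start with the bonds that have to be made and broken: C1-C7 forms and C4-C3 breaks. As drawn, from left to right, this step is a Cope rearrangement. Now take the two molecules in turn, and begin with the one on the left of the arrow. It is an open-chain diene, and its reacting atoms run in the order C1, C8, C4, C3, C6, C7. C1 and C8 are the two carbons of one double bond, with C1 as its methylene end. C6 and C7 are the two carbons of the other double bond, with C7 as its methylene end. Between these two double bonds stand C4, a methylene carbon, and C3, which bears one hydrogen.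

C3 is also the stereocentre of this molecule, and it carries the trimethylsilyl group. That group therefore stands on one end of the bond that has to break, and directly next to the double bond of C6 and C7. Among the reacting atoms, C3 alone bears a group of this kind. C8 and C6 bear one hydrogen each, and the rest of their bonds stay within the chain.

Now walk along the chain and see what else has to change. On one side of the breaking bond, C8-C4 rises to a double bond and C1-C8 drops to a single bond. On the other side, C3-C6 rises to a double bond and C6-C7 drops to a single bond.

The molecule on the right of the arrow is again an open-chain diene. The new bond C1-C7 joins two methylene carbons in the middle of its chain. C4 has become the methylene end of a double bond to C8. The trimethylsilyl group still stands on C3, which is now a carbon of the other double bond, and that double bond is drawn trans. C3 is a stereocentre no longer.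

At the saddle point, the six reacting atoms form a ring in the shape of a boat.

How far a bond has come means the share that it has made of its change in Wiberg bond order between the path's two ends; energies are electronic, at B3LYP-D3(BJ)/def2-SVP, in the gas phase, counted from the minimum at the reactant end of the path. The barrier comes to 37.5 kcal/mol, the reaction energy to -1.7 kcal/mol. The saddle point has C1-C7 at 2.28 Å (bond order 0.36) and C4-C3 at 2.26 Å (bond order 0.38). There the two forming and breaking bonds have come 49% of their way on the mean; in its class, 509 steps computed alike, the median is 49% and eight of ten lie between 47% and 53%: this step lies inside that span. Halved at the median of their reaction energies, -2.0 kcal/mol, these steps show a median of 48% at the saddle points of the half with the lower reaction energies and of 50% in the other half: in this class the bonds have come less far at the saddle points of the steps with the lower reaction energies; this step is of the half with the higher reaction energies. Beside two other classes computed alike, from the most downhill on, each with its median reaction energy and the median of how far the bonds have come at its saddle points: a diimide reduction of an alkene, 222 steps: -71.4 kcal/mol, 21%; a [2+2] cycloaddition of two ketenes to a cyclobutane-1,3-dione, 68 steps: -27.8 kcal/mol, 39%; this step's class, 509 steps: -2.0 kcal/mol, 49%. Within 4 points of the median of this step's class: there lie eight of ten or more of its steps, and so much a next step of the class has to allow for; less far the lower that next step's reaction energy. For steps of this kind the more reliable ωB97M-V/def2-TZVP puts the barrier about 7 kcal/mol higher than B3LYP-D3(BJ)/def2-SVP does, which would make it about 44 kcal/mol for this step.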